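At the reactant end of the path, every bond in the two molecules still stands as drawn on the left of this scheme: `Fc1cccc([CH:6]=[CH2:5])c1.C[C:8](=[O:9])[O:7][OH:2]>>Fc1cccc([C@@H:6]2[CH2:5][O:2]2)c1.C[C:8]([OH:9])=[O:7]`. As drawn, from left to right, this step is an epoxidation of an alkene by a peracid (the Prilezhaev reaction).

The alkene is `Fc1cccc([CH:6]=[CH2:5])c1`, a vinyl group on a benzene ring that also carries a fluorine atom. Its double bond joins C5 and C6. C5 is the terminal carbon, a methylene end that bears two hydrogens. C6 is the internal carbon, and it bears one hydrogen and the aryl ring. The fluorine stands meta on that ring: one ring carbon lies between the carbon bearing the fluorine and the carbon bonded to C6.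

The oxidant is `C[C:8](=[O:9])[O:7][OH:2]`, peracetic acid. Its carbonyl carbon C8 bears a methyl group, holds O9 by a double bond and is joined by a single bond to O7. O7 is bonded in turn to O2, the outer oxygen of the peroxide unit, and O2 carries H2.

Three bonds form in this step and two break. O2 is the atom transferred to the alkene: C5-O2 and C6-O2 are the new bonds to it, and the O2-O7 bond breaks. O2 also gives up its hydrogen, as the O2-H2 bond breaks and H2-O9 forms. At the alkene, C5-C6 drops to a single bond. At the acid end, O7-C8 rises to a double bond and C8-O9 drops to a single bond, so the two oxygens on C8 exchange their roles.

The aryl ring stays bonded to C6 and the methyl group stays bonded to C8, and these two bonds are absent from the list of those that change. The epoxide `Fc1cccc([C@@H:6]2[CH2:5][O:2]2)c1` has a three-membered ring of two carbons and one oxygen. C5, C6 and O2 are its ring atoms, and C6 is drawn as a stereocentre. The second product is acetic acid, `C[C:8](=[O:7])[OH:9]`, in which O9 now carries the former H2 and O7 is the carbonyl oxygen.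

Energies are electronic, at B3LYP-D3(BJ)/def2-SVP in the gas phase, counted from the complex of the two partners; how far a bond has come means the share made of its change in Wiberg bond order between the path's two ends. The barrier comes to 21.1 kcal/mol, the reaction energy to -50.9 kcal/mol. At the saddle point C5-O2 measures 1.92 Å (bond order 0.40), C6-O2 measures 2.31 Å (bond order 0.20), H2-O9 measures 1.65 Å (bond order 0.14), O2-H2 measures 1.01 Å (bond order 0.72) and O2-O7 measures 1.83 Å (bond order 0.52). There the several forming and breaking bonds have come 26% of their way on the mean; in its class, 120 steps computed alike, the median is 28% and eight of ten lie between 23% and 32%: this step lies inside that span. Of these steps the half with a reaction energy of -52.6 kcal/mol or under has its saddle points at a median of 27%, the other half at 29%: in this class the bonds have come less far at the saddle points of the more downhill steps; this step is of the less downhill half. Three classes, computed alike and ordered by their median reaction energies, each with that median and, behind it, the median of how far the bonds have come at its saddle points: this step's own class, 120 steps: -52.6 kcal/mol, 28%; 43 steps of the kind a retro-Diels-Alder loss of an alkene from a bicyclooctadiene to an arene: -10.3 kcal/mol, 50%; 143 steps of the kind a [2+2] cycloreversion of a beta-lactone to a ketene and a carbonyl compound: +25.4 kcal/mol, 62%. Eight of ten or more of the steps of this step's class keep within 5 points of its median; allow for as much on a next step of the class; less far the more downhill that next step is.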